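`O=[C:9]1[CH2:5][C:7](C(F)(F)F)=[C:4](c2ccccc2)[CH2:1][O:6]1>>O=[C:9]=[O:6].FC(F)(F)[C:7](=[CH2:5])[C:4](c1ccccc1)=[CH2:1]`

`O=C[C:7]1=[C:4](c2ccccc2)[CH2:1][O:6][C:9](=O)[CH2:5]1>>O=C[C:7]([C:4](c1ccccc1)=[CH2:1])=[CH2:5].O=[C:9]=[O:6]`

The pair shown is made of two reactions of a single class: from left to right as drawn, a retro-hetero-Diels-Alder loss of carbon dioxide from a 3,6-dihydro-2-pyranone to a diene each time.

One group separates these two starting materials: the trifluoromethyl member carries a trifluoromethyl group on C7, and the formyl member carries a formyl group there. Each left-hand side is a single molecule, a lactone with six atoms in its ring, one of them an oxygen. Going round that ring, you meet the carbonyl carbon C9, the methylene C5, the alkene carbons C7 and C4, the methylene C1 and the ring oxygen O6, which closes back onto C9. Each right-hand side is two molecules: carbon dioxide and an open-chain diene.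

The bond changes are the same for both members, so I will give them once. C5-C9 breaks and C1-O6 breaks, and the ring is gone. C5-C7 rises to a double bond, and C4-C1 rises to a double bond. C7-C4 drops to a single bond. O6-C9 rises to a double bond, and that pair of atoms ends up in the carbon dioxide.

Now the changed group. On the left-hand side it sits on C7, an atom whose own bonds change: C7 is one end of the ring double bond and is next to C5, where the bond to C9 breaks. C1 stands two bonds away from C7. On the right-hand side the group is still on C7, now an inner carbon of the diene, between the methylene end C5 and C4.

At neither level is a structure relaxed again: reactants and products stand as optimised at B3LYP-D3(BJ)/def2-SVP; two reaction energies within 1.0 kcal/mol of each other are too close to call; otherwise the more negative one is named as the lower; one definition serves both members: right-hand side less left-hand side, taken between the separate, relaxed molecules of the two sides; gas phase and electronic energy are common to the four reaction energies.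

The trifluoromethyl member has a reaction energy of 0.7 kcal/mol at M06-2X/def2-TZVP, the formyl member one of 4.6 kcal/mol: a difference of 3.9 kcal/mol, and the trifluoromethyl member lies lower.

The trifluoromethyl member's reaction energy at ωB97M-V/def2-TZVP amounts to 1.4 kcal/mol, the formyl member's to 4.6 kcal/mol; the two differ by 3.2 kcal/mol, with the trifluoromethyl member the lower.

Subtracting the trifluoromethyl member's reaction energy from the formyl member's gives the energy of a formal exchange: the formyl member's reaction forwards, the trifluoromethyl member's backwards.

From M06-2X/def2-TZVP to ωB97M-V/def2-TZVP, +0.7 kcal/mol is the shift of the trifluoromethyl member's reaction energy and 0.0 kcal/mol that of the formyl member's; the difference reads +3.9 kcal/mol at M06-2X/def2-TZVP and +3.2 kcal/mol at ωB97M-V/def2-TZVP and so changes by 0.7 kcal/mol.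

For this class the count runs over 387 pairs, which draw on 306 reactions: this change of level shifts a reaction energy by 0.3 kcal/mol and the difference within a pair by 0.3 kcal/mol, median sizes; in eight pairs out of ten the difference changes by at most 0.6 kcal/mol; for the 272 pairs that can be ranked at M06-2X/def2-TZVP, the ranking at ωB97M-V/def2-TZVP is the same in 255, reversed in none and too close to call in 17; this pair is part of that count.

On a further pair from this class, take the difference as it stands at M06-2X/def2-TZVP and use that value at ωB97M-V/def2-TZVP: eight pairs out of ten stay within 0.6 kcal/mol; in 255 of the 272 ranked pairs the lower member stays the same; for a single reaction energy the median shift, 0.3 kcal/mol, is not above the 0.3 kcal/mol by which a difference changes; the counts compare one setting with the other and give no verdict on either level.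

The rule, applied to this pair, misses by 0.7 kcal/mol, outside the 0.6 kcal/mol allowed; the ranking is the same both times: the trifluoromethyl member lies lower at M06-2X/def2-TZVP and at ωB97M-V/def2-TZVP.

How often such an estimate holds was counted on some computed cases of the class; for further cases it may hold less often.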